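The reactant is a propanoic acid that carries a hydrazino group on the carbon next to the carboxyl group; the product is a three-membered ring of two carbons and one oxygen, an epoxide that bears a methyl group on one carbon and a hydroxyl and the hydrazino group on the other. The labelled reaction is `C[C@@H:8]([C:1](O)=[O:7])[NH:3]N>>C[C@H:8]1[O:7][C@@:1]1(O)[NH:3]N`. Two bonds form, N3-C1 and C8-O7, and one bond breaks, C8-N3.

Atom by atom, the IAO charge, at B3LYP-D3(BJ)/def2-SVP, in e at the reactant end of the path, then at the transition state, then at the product end: C1 0.50, 0.50, 0.46; O7 -0.47, -0.62, -0.45; C8 -0.05, 0.06, 0.06; N3 -0.30, -0.30, -0.32. O7 is the carbonyl oxygen of the carboxyl group in the reactant and the ring oxygen of the epoxide in the product, and O7 is more negative at the transition state than at either end of the path: by 0.15 e than at the reactant end, by 0.17 e than at the product end. C8 is the methyl-bearing carbon from which the hydrazino group departs, and among the labelled atoms C8 has become more positive by 0.11 e on the way to the transition state, more than any other. Taken together, the labelled atoms bear more charge, whatever its sign, at the transition state than at either end of the path.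

Once more in the order reactant end of the path, transition state, product end, the bonds that change have these Wiberg orders (IAO basis, at B3LYP-D3(BJ)/def2-SVP): N3-C1 0.06, 0.83, 1.01; C8-O7 0.05, 0.32, 0.89; C8-N3 0.98, 0.29, 0.04; C1-O7 1.76, 1.20, 0.89. N3 is the nitrogen of the hydrazino group that is attached to carbon, C1 is the carboxyl carbon beside C8, and in the four-membered ring of reacting atoms among the bonds that form or break the one furthest along at the transition state is N3-C1, which forms, at 81% of its change in bond order; the one least far along is C8-O7, which forms, at 33%. The Wiberg orders of an atom's own changing bonds, summed at the reactant end of the path, then at the transition state, then at the product end: O7 (C8-O7 and C1-O7): 1.81, 1.52, 1.78, with its lowest value at the transition state; C8 (C8-O7 and C8-N3): 1.03, 0.61, 0.93, with its lowest value at the transition state. Of every 100 labelled atoms, in the steps computed for this set as this one was, that have two or more changing bonds and are more negative at the transition state than at either end of the path, the sum of these bonds' orders is lowest at the transition state, by 0.10 or more against both ends, in 95, neither lowest nor highest by that much in 5, and highest in 0; O7 is one of the 95 with the lowest sum at the transition state. For this migration of the hydrazino group with closure of the epoxide ring the calculation gives an 81.9 kcal/mol barrier in electronic energy above the minimum at the reactant end of the path at ωB97M-V/def2-TZVP//B3LYP-D3(BJ)/def2-SVP in the gas phase.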